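`C[Si](C)(C)O[C:9]1=[C:8](C)[CH2:7]O[CH2:3]1>>C[Si](C)(C)O[c:9]1[c:8](C)[cH:7]o[cH:3]1.[H][H]`

`C[C:8]1=[C:9](Oc2ccccc2)[CH2:3]O[CH2:7]1>>C[c:8]1[c:9](Oc2ccccc2)[cH:3]o[cH:7]1.[H][H]`

Each of the two reactions drawn here, read from left to right, is a loss of dihydrogen from a five-membered ring (a 1,4-elimination across the ring).

The single change between the two structures is the group on C9: a trimethylsiloxy group in the trimethylsiloxy member, a phenoxy group in the phenoxy member. Each reactant is a dihydrofuran, a five-membered ring made up of one oxygen and the four carbons C3, C9, C8 and C7. C9 and C8 are joined by the ring's double bond, C8 carries a methyl group, and the methylene carbons C3 and C7 are both bonded to the ring oxygen. In both members H3 is bonded to C3 and H7 to C7. The H3-H7 bond forms, and the H3-C3 and C7-H7 bonds break. C3-C9 rises to a double bond, C8-C7 rises to a double bond, and C9-C8 drops to a single bond. The changed group is bound through its oxygen to C9, an atom bearing no hydrogen and a direct neighbour of C3, which loses a bond to hydrogen. C7 lies further off, on the other side of C8. The products are dihydrogen and a furan with the methyl group on C8 and the changed group on C9.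

A gap is called only where it is larger than 1.0 kcal/mol; the two barriers have one kind of zero: the reactant at its lowest located minimum; the barriers are told in electronic energy, all of them at B3LYP-D3(BJ)/def2-SVP; no structure is optimised anew in the solvent model: the geometries are the gas-phase ones. The trimethylsiloxy member comes to a barrier of 53.0 kcal/mol in the gas phase, the phenoxy member to one of 51.6 kcal/mol; between the two lies a gap of 1.4 kcal/mol, the phenoxy member being the lower. The trimethylsiloxy member's barrier stands at 52.8 kcal/mol and the phenoxy member's at 51.8 kcal/mol in a conductor-like polarizable continuum model of acetonitrile; at 1.0 kcal/mol apart the two are too close to call. The barriers move by -0.2 kcal/mol for the trimethylsiloxy member and by +0.2 kcal/mol for the phenoxy member between the gas phase and the conductor-like model of acetonitrile; the gap, the phenoxy member's barrier less the trimethylsiloxy member's, goes from -1.4 kcal/mol to -1.0 kcal/mol: a move of 0.4 kcal/mol. Over 213 counted pairs, made of 178 reactions of this class, barriers move by 0.6 kcal/mol in the median, gaps by 0.1 kcal/mol, each taken without its sign; in eight of ten pairs the gap moves by 0.2 kcal/mol at most; 60 of the pairs have a gap that is called in the gas phase: in the conductor-like model of acetonitrile the order is kept in 53 of these, turned round in none and too close to call in 7; the count holds this pair too. As for a further pair of this class, the gap in the gas phase carries over to the conductor-like model of acetonitrile as it is, within 0.2 kcal/mol in eight cases of ten; a single barrier is another matter: its median move, 0.6 kcal/mol, is at least twice the gap's, 0.1 kcal/mol; what is counted is how the change of medium carries through a pair, not the error of the continuum model. This pair's own move of the gap, 0.4 kcal/mol, lies beyond the 0.2 kcal/mol of eight in ten; the phenoxy member has the lower barrier in the gas phase; in the conductor-like model of acetonitrile the two are too close to call.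

How often such an estimate holds was counted on some computed cases of the class; for further cases it may hold less often.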